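`COC(=O)O[C:5]1=[CH:3][C@H:8](c2ccccc2)[O:9][C:2](=O)[CH2:6]1`

Groups first: C8 bears a phenyl group and one hydrogen and is a stereocentre, C5 bears the methyl carbonate group through its oxygen, C3 bears one hydrogen, C6 is a methylene, and C2 is a carbonyl carbon. The step as drawn: `COC(=O)O[C:5]1=[CH:3][C@H:8](c2ccccc2)[O:9][C:2](=O)[CH2:6]1>>COC(=O)O[C:5](/[CH:3]=[CH:8]\c1ccccc1)=[CH2:6].O=[C:2]=[O:9]`. The step drawn here, read from left to right, is a retro-hetero-Diels-Alder loss of carbon dioxide from a 3,6-dihydro-2-pyranone to a diene.

The reactant `COC(=O)O[C:5]1=[CH:3][C@H:8](c2ccccc2)[O:9][C:2](=O)[CH2:6]1` is a six-membered ring of C5, C3, C8, O9, C2 and C6, with a double bond C5-C3 and a cyclic ester unit in which C2 is bonded to O9 and double-bonded to its own oxygen. The products are the diene `[CH2:6]=[C:5](/[CH:3]=[CH:8]\c1ccccc1)OC(=O)OC` and carbon dioxide, `O=[C:2]=[O:9]`. C2 and O9 are neighbours in the ring, and the two bonds that break are the ones tying this pair to the remaining ring atoms: C6-C2 on one side and C8-O9 on the other. O9-C2 rises to a double bond, and this unit leaves as carbon dioxide. In the chain that remains, C6-C5 rises to a double bond and C6 becomes a terminal methylene. C5-C3 drops to a single bond. C3-C8 rises to a double bond, drawn with C5 and the phenyl group cis across it, and C8 is a stereocentre no longer.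

A solvent model enters by single points alone, on the geometries optimised in the gas phase; every barrier here is an electronic energy at B3LYP-D3(BJ)/def2-SVP; every barrier is taken from the reactant at its lowest located minimum. This step's barrier is 36.5 kcal/mol in the gas phase and 35.0 kcal/mol in a conductor-like polarizable continuum model of toluene; that makes a shift of -1.5 kcal/mol. With 493 steps of this class counted, the median of the shifts is -1.2 kcal/mol, and -2.2 kcal/mol to -0.4 kcal/mol is the span of eight in ten; this step belongs to those counted and lies within that span. Should a further step of the class come up, the estimate of the barrier in the conductor-like model of toluene is the value in the gas phase less 1.2 kcal/mol, plus or minus 1.0 kcal/mol, the farthest that the span runs from its median; the margin is as wide as the shift scatters in the class and says nothing of a model's accuracy; at 1.0 kcal/mol the margin is over half of the median's 1.2 kcal/mol: the rule says which way the barrier shifts rather than how far. On the present step 36.5 kcal/mol less 1.2 kcal/mol comes out at 35.3 kcal/mol; the calculation in the conductor-like model of toluene gives 35.0 kcal/mol, so that 0.3 kcal/mol lies between the two, inside the margin; with nothing taken off the gap would be 1.5 kcal/mol. With the geometries unchanged, a better level, ωB97M-V/def2-TZVP, gives this step a gas-phase barrier of 43.9 kcal/mol.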